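A: Take `Clc1cccc(/[CH:1]=[CH:6]\[CH2:8][O:2][CH:7]=[CH2:3])c1` as drawn. The chlorophenyl ring sits on C1. C1 is double-bonded to C6, and C6 carries C8 cis to that ring. C8 holds O2, and O2 holds a vinyl group, with C7 bonded to the terminal methylene carbon C3.

B: How are the reacting atoms strung together?

A: Counting along the chain from C1 gives C6, C8, O2, C7 and C3, so the two ends of this six-atom chain are C1 and C3.

B: Which bonds must change?

A: C3-C1 forms and O2-C8 breaks. C7-O2 rises to a double bond, and C8-C6 rises to a double bond. C3-C7 drops to a single bond, and C6-C1 drops to a single bond. Written whole, the step is `Clc1cccc(/[CH:1]=[CH:6]\[CH2:8][O:2][CH:7]=[CH2:3])c1>>Clc1cccc([C@H:1]([CH2:3][CH:7]=[O:2])[CH:6]=[CH2:8])c1`. C1 ends up bearing the chlorophenyl ring, a vinyl group made of C6 and C8, and the aldehyde side chain through C3.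

B: If the bonds are the same on both paths, where is the fork?

A: In the shape of the transition state. Both paths start from `[CH2:3]=[CH:7][O:2][CH2:8]/[CH:6]=[CH:1]\c1cccc(Cl)c1`. The reacting atoms form a ring of six atoms, a chair on one path and a boat on the other. The product sides are drawn as mirror images: the boat path ends at `C=C[C@@H](CC=O)c1cccc(Cl)c1`, the chair path at `C=C[C@H](CC=O)c1cccc(Cl)c1`. The hand drawn is arbitrary, since the reactant is achiral and each path gives both enantiomers.

B: What would one expect from the structures alone?

A: The forecaster reasoned that a chair would keep the two partial pi systems staggered. It expected eclipsing and a cross-ring contact in the boat. The forecaster reasoned that the cis aryl group on C1 would sit pseudo-axial in the chair and bear a penalty there. It argued that the boat would let that group point away from the forming bond. The forecaster judged that these effects would narrow the gap between the paths. The forecaster expected that the chair path would have the lower barrier by a reduced margin. What follows is electronic energy at ωB97M-V/def2-TZVP on geometries from B3LYP-D3(BJ)/def2-SVP in the gas phase wherever nothing else is named, with each barrier counted from the reactant at its lowest located minimum. On the order of the two barriers, the blind forecast that the chair path would have the lower barrier holds: the barrier in electronic energy above the reactant at its lowest located minimum at ωB97M-V/def2-TZVP//B3LYP-D3(BJ)/def2-SVP in the gas phase on the boat path, 40.8 kcal/mol, is higher than that on the chair path, 36.0 kcal/mol. The blind forecast of 2.0 kcal/mol for the gap by which the chair path would lie below the other, both barriers taken in electronic energy above the reactant at its lowest located minimum at ωB97M-V/def2-TZVP//B3LYP-D3(BJ)/def2-SVP in the gas phase, came out 2.8 kcal/mol too small.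

B: Then state the gap itself.

A: In the calculation, the barrier in electronic energy above the reactant at its lowest located minimum at ωB97M-V/def2-TZVP//B3LYP-D3(BJ)/def2-SVP in the gas phase of the boat path lies 4.8 kcal/mol above that of the chair path. The chair path is favoured over the boat path, of the paths computed.

B: Is there a second pair of barriers?

A: Yes, the barrier in electronic energy above the reactant at its lowest located minimum at B3LYP-D3(BJ)/def2-SVP in the gas phase on the chair path, 30.6 kcal/mol, is lower than that on the boat path, 34.0 kcal/mol.

B: And the two product sides?

A: The reaction energy in electronic energy between the separate, relaxed molecules of the two sides at ωB97M-V/def2-TZVP//B3LYP-D3(BJ)/def2-SVP in the gas phase on the chair path, -15.8 kcal/mol, and that on the boat path, -15.8 kcal/mol, are about the same.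

B: Now the transition states. How far have the two bonds come on each path?

A: The bond orders are of Wiberg's kind, in the IAO basis and the charges are IAO charges, at B3LYP-D3(BJ)/def2-SVP. On the boat path, at the boat transition state, O2-C8 is further along than C3-C1. On the chair path, at the chair transition state, O2-C8 is further along than C3-C1. The transition state is central in both paths.

B: Where do the two geometries part?

A: For the carbon-carbon bond that forms, C3-C1 at the boat transition state, 2.49 Å, is longer than that bond at the chair transition state, 2.41 Å. For the carbon-oxygen bond that breaks, O2-C8 at the boat transition state, 2.03 Å, is longer than that bond at the chair transition state, 1.97 Å.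

B: What about the charges on the reacting atoms?

A: The two paths are about the same in the charge on O2, the charge on C8 and the charge on C1, all at the transition state. At C3 the calculation has C3 with a charge of -0.34 e at the boat transition state, beside C3 with a charge of -0.32 e at the chair transition state.

B: And the C3-C1 distance at the transition state, does it go along with the barrier?

A: In this pair the lower barrier in electronic energy above the reactant at its lowest located minimum at ωB97M-V/def2-TZVP//B3LYP-D3(BJ)/def2-SVP in the gas phase goes with the shorter C3-C1 distance at the transition state.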